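On seeing the structures, the forecaster thought of a dipole of three atoms meeting an alkene, with both new bonds expected to form across one transition state. The drawn reaction is `FC(F)(F)[C:6]#[N+:4][O-:8].COC(=O)[C:5](Cl)=[CH2:1]>>COC(=O)[C@:5]1(Cl)[O:8][N:4]=[C:6](C(F)(F)F)[CH2:1]1`, and the product holds a ring of five atoms.

What would the look of the transition state be? The forecaster reasoned that the methylene carbon C1 would be the end of the alkene open to attack. It reasoned that C6 would pair with C1, and that O8 would close onto C5, the carbon bearing chlorine and the ester group. The forecaster expected the contact at C1 to be the tighter of the two and the oxygen contact to be stretched. Both distances should stay above bonding length, the forecaster argued, since it expected energy to be released on ring formation and the saddle point to lie close to the reactants.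

How high would the climb be? The forecaster judged that the trifluoromethyl group would make the dipole reactive and that the chloroacrylate would be a willing partner. A barrier that is easily crossed was what it expected.

Now to the calculation, beginning with names: partner A is `[O-:8][N+:4]#[C:6]C(F)(F)F`, which bears N4, C6 and O8, and partner B is `[CH2:1]=[C:5](Cl)C(=O)OC`, which bears C1 and C5. At the saddle point the reacting atoms form a ring of five atoms, with the ester carbonyl group s-cis to the C1-C5 double bond, and the optimised structure has a single imaginary frequency of 382i cm-1.

Where does the carbon-carbon contact stand? The saddle point shows C6-C1 measuring 2.13 Å at the transition state, against C6-C1 measuring 1.50 Å at the product end of the path. On this distance, the blind forecast of 2.18 Å for C6-C1 at the transition state came out 0.05 Å too long, which counts as a hit.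

Where does the oxygen stand? The same geometry has O8-C5 measuring 2.61 Å, and the finished ring has O8-C5 measuring 1.42 Å at the product end of the path. The blind forecast of 2.48 Å for O8-C5 at the transition state came out 0.13 Å too short, which counts as a hit.

How do the two contacts share the motion across the saddle? In the vibration that carries the system over, of the stretching of the two forming bonds in the imaginary mode, C6-C1 makes up 75%.

How far have the bonds changed? A word on terms is needed: by bond order is meant the Wiberg bond order in the IAO basis, by charge the IAO charge, at B3LYP-D3(BJ)/def2-SVP. With that settled, C6-C1 has covered 32% of the way to its product bond order at the transition state, while O8-C5 has covered 14% of the way to its product bond order. Among the bonds already present, the calculation finds a bond order of 1.59 for C1-C5 and a bond order of 2.07 for C6-N4. As a summary figure, on average the two forming bonds stand at 23% of their change in bond order. Regarding the place of the saddle point along the path, the blind forecast that the transition state would be early holds: the saddle point is early.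

What does the climb cost? The convention comes before the energies: what follows is electronic energy at ωB97M-V/def2-TZVP on geometries from B3LYP-D3(BJ)/def2-SVP in the gas phase wherever nothing else is named, with each barrier counted from the separated molecules. Splitting the climb into parts on the geometry's own level, the 14.0 kcal/mol of electronic energy to distort partner A, the 3.4 kcal/mol of electronic energy to distort partner B and the electronic interaction energy of -13.1 kcal/mol between them add up to the barrier of 4.3 kcal/mol in electronic energy above the separated molecules at B3LYP-D3(BJ)/def2-SVP in the gas phase. The ring closure as a whole comes with a -55.2 kcal/mol reaction energy in electronic energy between the separate, relaxed molecules of the two sides at ωB97M-V/def2-TZVP//B3LYP-D3(BJ)/def2-SVP in the gas phase. The refined energy yields a barrier of 9.9 kcal/mol in electronic energy above the separated molecules at ωB97M-V/def2-TZVP//B3LYP-D3(BJ)/def2-SVP in the gas phase. As to this height, the blind forecast of 9.5 kcal/mol for the barrier in electronic energy above the separated molecules at ωB97M-V/def2-TZVP//B3LYP-D3(BJ)/def2-SVP in the gas phase came out 0.4 kcal/mol too low, which counts as a hit.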